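Let us put the step on the board: `c1(c(cc(c([c:3]1)Cl)N)OC)N(C(C1CCN(C/C=C/c2ccccc2)CC1)=O)C[CH:5]=[CH2:6]>>c1cccc(c1)/C=C/CN1CCC(CC1)C(N1c2c(OC)cc(c([c:3]2[C@H:5](C1)[CH2:6])Cl)N)=O`. We need one new bond, C5-C3, and nothing in the drawing breaks outright. C6-C5 becomes a single bond, and the unpaired electron, drawn on C3 in the reactant, is drawn on C6 in the product. The drawing shows a five-membered ring closure by an aryl radical on an allyl group.

What stands around the reacting atoms? C3 belongs to the benzene ring, between the carbon bearing chlorine and the carbon bearing the amide nitrogen. C5 is the inner alkene carbon, joined through a methylene group to that same nitrogen, and C6 is the terminal methylene. The nitrogen also carries the acyl group on the piperidine ring. The piperidine nitrogen holds a chain with a second carbon-carbon double bond and a phenyl group, and we see that double bond drawn unchanged on both sides.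

Now our questions. How close are C3 and C5 in the transition state? How much has the double bond stretched there? What is the barrier, and where does the step finish?

The calculation returns C5-C3 of length 2.30 Å at the saddle, beside a C5-C3 separation of 1.52 Å at the product end of the path. For the double bond we set three structures side by side: a C6-C5 distance of 1.32 Å at the path's start, a C6-C5 distance of 1.34 Å at the saddle point and a C6-C5 distance of 1.48 Å at the end of the path.

For the energies, the measure is gas-phase free energy (298 K, 1 atm, low modes treated after Grimme), from the minimum on the reactant side. Energies and geometries come from the neural network potential OrbMol v2. The calculation gives this step a barrier of 3.3 kcal/mol. For where the step finishes, we have a -32.5 kcal/mol reaction energy between the two end minima. One initial conformer lies behind the barrier. The potential stands in for ωB97M-V with def2-TZVPD.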